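In the molecule on the left, `COc1ccc([C:2](=[O:3])[Si:6](C)(C)C)cc1`, the carbonyl carbon C2 is bonded to the silicon atom Si6 of a trimethylsilyl group and to a benzene ring that has a methoxy group in the para position. The molecule on the right is `COc1ccc([C:2][O:3][Si:6](C)(C)C)cc1`. As drawn, from left to right, this step is a 1,2-shift of silicon from carbon to oxygen in an acylsilane.

Three atoms take part in the change of connectivity: C2, O3 and Si6. In the reactant, C2 lies between O3 and Si6, and O3 is a terminal oxygen with a double bond to C2. In the product, O3 lies between C2 and Si6, and the chain of the three atoms has a new central atom. One bond is new on the product side, Si6-O3. One bond of the reactant is gone, Si6-C2. C2-O3 drops to a single bond. C2 has three bonded neighbours on the left and two on the right, and the product is drawn as an uncharged siloxycarbene with a two-coordinate carbon at C2. None of the three reacting atoms bears a hydrogen in either structure. Each side of the arrow is one neutral molecule, and both sides contain the same atoms.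

For both reaction energies the reactant side's energy is taken off the product side's: a difference between the reactant and the product, each at its lowest located minimum; the class is one in which one molecule becomes another; a single level serves throughout, B3LYP-D3(BJ)/def2-SVP in the gas phase, for geometries and harmonic frequencies too; free energies are for ideal gases at 298.15 K, each species at 1 atm. The correction of this step is -0.9 kcal/mol: its reaction energy is 27.6 kcal/mol in electronic energy and 26.7 kcal/mol in free energy. By itself the entropy term is -0.1 kcal/mol: no molecule is gained or lost, so little free motion is traded for vibration or back; beside the entropy term stands -0.8 kcal/mol of zero-point energy and thermal enthalpy. Class aside, over 14,077 computed steps in which one molecule becomes another, none larger than 26 non-hydrogen atoms, the corrections centre on a median of 0.0 kcal/mol, with four in five between -1.7 kcal/mol and +2.8 kcal/mol; without a class to go by, the estimate is the electronic reaction energy itself, give or take 2.8 kcal/mol. Set apart as this class, 105 counted steps show a median correction of -0.8 kcal/mol, with -1.5 kcal/mol to -0.1 kcal/mol for four in five; the step told here stands inside that range. The reaction energy in free energy of a further step of this class is estimated by its electronic reaction energy less 0.8 kcal/mol, the margin being 0.7 kcal/mol, that range's farthest reach from its median; neither margin says how accurate a reaction energy is at this level: each measures the spread of the correction. Worked on this step, the rule by the count of molecules keeps 27.6 kcal/mol; computed: 26.7 kcal/mol; 0.9 kcal/mol apart, inside the count's margin of 2.8 kcal/mol. With the class known, 27.6 kcal/mol less 0.8 kcal/mol comes to 26.8 kcal/mol, which leaves 0.1 kcal/mol to the computed 26.7 kcal/mol, inside the class's margin of 0.7 kcal/mol; here the class's rule comes nearer.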